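`CO[B:6](OC)[CH2:8]/[CH:7]=[CH:5]\C.FC[CH:2]=[O:1]`

How high is the barrier of this step, when one saddle point can carry so many different numbers?

Start with the drawing. B6 carries two methoxy groups and the methylene carbon C8; C8 is joined to C7, C7 is double-bonded to C5, and C5 bears a methyl group. The aldehyde carbon C2 bears a fluoromethyl group and is double-bonded to O1. Written out with these labels, the step is `CO[B:6](OC)[CH2:8]/[CH:7]=[CH:5]\C.FC[CH:2]=[O:1]>>CO[B:6](OC)[O:1][C@@H:2](CF)[C@H:5](C)[CH:7]=[CH2:8]`.

As drawn, from left to right, this step is an allylboration of an aldehyde.

C5-C2 forms, B6-O1 forms and C8-B6 breaks. C7-C8 rises to a double bond, while C5-C7 and O1-C2 each drop to a single bond. At the transition state the reacting atoms form a ring of six atoms, a boat.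

The forecaster expected the two methoxy groups to weaken the Lewis acidity of boron and to raise the barrier. The forecaster reasoned that the fluoromethyl group would make C2 more electrophilic and pull the barrier back down. The forecaster thought that the boat would lie above the chair alternative. The forecaster reasoned that the new boron-oxygen bond would be much stronger than the boron-carbon bond it replaces, and that the step should run downhill.

Before any number, one convention: unless something else is named, an energy here is an electronic energy at ωB97M-V/def2-TZVP on geometries from B3LYP-D3(BJ)/def2-SVP in the gas phase, and a barrier is counted from the separated molecules. Counted that way, the calculation gives a barrier of 9.2 kcal/mol in electronic energy above the separated molecules at ωB97M-V/def2-TZVP//B3LYP-D3(BJ)/def2-SVP in the gas phase. The blind forecast of 23.0 kcal/mol for the barrier in electronic energy above the separated molecules at ωB97M-V/def2-TZVP//B3LYP-D3(BJ)/def2-SVP in the gas phase came out 13.8 kcal/mol too high.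

Now leave the bare electronic energy behind and take the kinds of energy one at a time. Zero-point energy comes first, with a barrier of 11.3 kcal/mol in electronic energy with zero-point energy above the separated molecules at ωB97M-V/def2-TZVP//B3LYP-D3(BJ)/def2-SVP in the gas phase. Enthalpy brings a barrier of 9.9 kcal/mol in enthalpy above the separated molecules at ωB97M-V/def2-TZVP//B3LYP-D3(BJ)/def2-SVP in the gas phase. Free energy brings a barrier of 26.8 kcal/mol in free energy (harmonic, 1 atm) above the separated molecules at ωB97M-V/def2-TZVP//B3LYP-D3(BJ)/def2-SVP in the gas phase.

The treatment of low modes after Grimme places the entropy of each vibration between that of a harmonic oscillator and that of a free rotor, the softer the vibration the closer to the rotor, and it keeps zero-point energy and enthalpy harmonic. With that treatment the calculation arrives at a barrier of 26.1 kcal/mol in free energy (low modes after Grimme, 1 atm) above the separated molecules at ωB97M-V/def2-TZVP//B3LYP-D3(BJ)/def2-SVP in the gas phase. The other standard state brings a barrier of 24.9 kcal/mol in free energy (harmonic, 1 M) above the separated molecules at ωB97M-V/def2-TZVP//B3LYP-D3(BJ)/def2-SVP in the gas phase.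

Next, keep the geometries and swap the method. The barrier in electronic energy above the separated molecules in the gas phase, always with the saddle point and the minima on both sides as optimised at B3LYP-D3(BJ)/def2-SVP, comes to 2.3 kcal/mol at B3LYP-D3(BJ)/def2-SVP, 3.3 kcal/mol at B3LYP-D3(BJ)/6-31G(d), 2.1 kcal/mol at M06-2X/6-31G(d), 12.3 kcal/mol at ωB97X-D/def2-TZVP and 9.2 kcal/mol at ωB97M-V/def2-TZVP.

Continuum solvent comes last. Going from the gas phase to the SMD (solvation model based on density) continuum model of acetonitrile at B3LYP-D3(BJ)/def2-SVP, in electronic energy, raises the barrier, counted from the separated molecules, by 1.3 kcal/mol.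

Where does the step lead? The step shows a reaction energy in electronic energy between the minima at the two ends of the path at ωB97M-V/def2-TZVP//B3LYP-D3(BJ)/def2-SVP in the gas phase that comes to -39.6 kcal/mol. It ends on a reaction energy in electronic energy between the separate, relaxed molecules of the two sides at ωB97M-V/def2-TZVP//B3LYP-D3(BJ)/def2-SVP in the gas phase that comes to -46.6 kcal/mol. The blind forecast of -30.0 kcal/mol for the reaction energy in electronic energy between the separate, relaxed molecules of the two sides at ωB97M-V/def2-TZVP//B3LYP-D3(BJ)/def2-SVP in the gas phase came out 16.6 kcal/mol too high.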